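Read this reaction with me, and look for the bonds to be made and broken: `[H]/N=[C:3](\N/[C:8](N)=[C:5](/C)O)[O:6]C>>[H]/N=[C:3]1\N[C@:8]1(N)[C@:5](C)(O)[O:6]C`. The steps of one class all share one pattern of changing bonds between the same elements; in this step a carbon-carbon bond forms, a carbon-oxygen bond forms, a carbon-oxygen bond breaks and a carbon-carbon double bond becomes a single bond; the members are steps that start from one molecule, taken from a public data set and computed anew. The class takes in which changing bonds share an atom and leaves out all else in a structure; in size the members go up to 10 non-hydrogen atoms.

Two bonds have to be made, C3-C8 and C5-O6, and one has to be broken, C3-O6; C8-C5 drops to a single bond. What do you start from? You have an open chain with no ring in it. Look at C3: it has a double bond to a nitrogen that carries one hydrogen, a single bond to O6, and a single bond to a second nitrogen, which also carries one hydrogen. That second nitrogen is the link from C3 to C8. And what does C8 carry? It bears an amino group and has its double bond to C5. C5 bears a methyl group and a hydroxyl group, and O6 bears a methyl group of its own, which makes it a methoxy oxygen on C3.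

What has to happen to that oxygen? O6 has to move from C3 to C5, and C3 has to take up C8 as a new neighbour. At the saddle point, C3, C8, C5 and O6 are the reacting atoms, and they form a ring of four atoms.

What is new in the product? The C3-C8 bond closes a ring of three atoms: C3, C8 and the second nitrogen. C8 now has four single bonds, and C5 now bears the methoxy group through the new C5-O6 bond.

The geometries come from B3LYP-D3(BJ)/def2-SVP; the barriers, electronic energies in the gas phase, count from the minimum at the reactant end of the path. -1.2 kcal/mol: by so much this step's barrier moves from B3LYP/def2-SVP, 79.7 kcal/mol, to B3LYP-D3(BJ)/def2-SVP, 78.5 kcal/mol. Over 125 steps of the class, computed alike, that change has a median of -0.6 kcal/mol; its middle eight tenths run from -1.5 kcal/mol to +0.1 kcal/mol: this step lies inside that span. Here the allowance outweighs the class's median move, -0.6 kcal/mol; for a next step of this class computed alike, add the class's median to its barrier at B3LYP/def2-SVP and allow 0.9 kcal/mol either way for the barrier at B3LYP-D3(BJ)/def2-SVP: eight of ten or more of the counted steps lay inside. Taken as it is, this step's barrier at B3LYP/def2-SVP misses the one at B3LYP-D3(BJ)/def2-SVP by 1.2 kcal/mol; the class's median added gives a sum of 79.1 kcal/mol, 0.6 kcal/mol away: within the allowance. The 125 steps counted include this step.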